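I start with the drawing: `O=[C:7]=[CH:4]/[CH:3]=[CH:8]\[CH:9]=[CH:2]\C1CCCC1>>O=[C:7]1[CH:4]=[CH:3][CH:8]=[CH:9][C@H:2]1C1CCCC1`. C7 is the ketene carbon. It holds the oxygen on one side and C4 on the other, both by double bonds. C4 carries one hydrogen and is joined to C3 by a single bond. C3 and C8 share a double bond, each with one hydrogen. C8 is joined to C9 by a single bond. C9 and C2 share the next double bond. C2 is the other end of the chain, and it carries one hydrogen and the cyclopentyl group. That group is a five-membered ring, and none of its bonds stands among those that change. So the chain runs C7, C4, C3, C8, C9, C2, with the ketene carbon at one end and the carbon bearing the cyclopentyl group at the other.

The step drawn here, read from left to right, is a six-electron ring closure of a dienylketene to a cyclohexa-2,4-dienone.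

I write out what the drawing demands. C7-C2 forms, and it is the one new bond. No bond breaks. C7-C4 drops to a single bond. C3-C8 drops to a single bond. C9-C2 drops to a single bond. C4-C3 rises to a double bond. C8-C9 rises to a double bond. In the product C2 carries a hydrogen, the cyclopentyl group, C9 and C7, and the oxygen sits on C7 as a ketone. The product is a six-membered ring with that ketone in it.

Now I set down what is open. Where in the stretch of bond change does the transition state lie? How high is it? Where does the product end stand against the reactant end?

I need the conventions now: energies are given in electronic energy at B3LYP-D3(BJ)/def2-SVP in the gas phase, unless something else is named, and a barrier is counted from the minimum at the reactant end of the path. By bond order is meant the Wiberg bond order in the IAO basis, by charge the IAO charge.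

I pick one bond to watch, the new one. What I look at is the distance between C7 and C2 and the bond order across it. At 24% of the stretch of the path in which the bonds change the electronic energy at B3LYP-D3(BJ)/def2-SVP in the gas phase is 4.7 kcal/mol above the minimum at the reactant end of the path, with C7-C2 at 2.36 Å (bond order 0.16).

Next I look for the top of the climb. Where is it? The transition state comes at 38% of the stretch of the path in which the bonds change. Judged by how far the bond changes have come, the transition state is early. The path runs in one stage.

How high is that top? The climb to the transition state comes out as a barrier in electronic energy above the minimum at the reactant end of the path at B3LYP-D3(BJ)/def2-SVP in the gas phase that comes to 5.4 kcal/mol. Beside it stands a barrier in electronic energy above the minimum at the reactant end of the path at ωB97M-V/def2-TZVP//B3LYP-D3(BJ)/def2-SVP in the gas phase that comes to 9.2 kcal/mol.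

I go back to the new bond. Where on the stretch does it reach the midpoint of its change? C7-C2 reaches half of its change at 55% of the stretch of the path in which the bonds change.

I keep my eye on the same distance and the same bond order, past the top. At 78% of the stretch of the path in which the bonds change the electronic energy at B3LYP-D3(BJ)/def2-SVP in the gas phase is 9.3 kcal/mol below the minimum at the reactant end of the path, with C7-C2 at 1.82 Å (bond order 0.77). At 78% of that stretch the path is not yet at its end: the energy there lies 19.4 kcal/mol above the minimum at the product end of the path. The calculation gives a reaction energy of -28.7 kcal/mol in electronic energy between the minima at the two ends of the path at B3LYP-D3(BJ)/def2-SVP in the gas phase.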